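We have this on the board: `[H]/N=C(\N)Nc1ccc(C(=O)Oc2cccc(C3=NO[C:9](CC(=O)O)C3)c2)cc1.COC(=O)[CH:1]=[CH2:6]>>[H]/N=C(\N)Nc1ccc(C(=O)Oc2cccc(C3=NO[C@@:9](CC(=O)O)([CH2:6][CH:1]C(=O)OC)C3)c2)cc1`. C9 carries the ring oxygen, a ring methylene and the acetic acid side chain. C1 carries the ester group, and C6 is the methylene end of the alkene. The drawing shows an attack of a carbon radical on an alkene bearing an acceptor group. C9-C6 forms, and C6-C1 falls to a single bond; the unpaired electron stands on C9 in the substrate and on C1 in the product.

What should we make of this from the structures alone? The forecaster reasoned that the oxygen lone pairs would make C9 a nucleophilic radical. It reasoned that the ester group would make the methyl acrylate a well-matched partner. The forecaster expected a clearly exothermic step with an early transition state, and it expected the forming bond to stay long there. It thought that C9 would have to pyramidalise and give up part of its oxygen stabilisation. The forecaster argued that soft modes between the partners should stiffen at the transition state, and that this would add to the free energy barrier. Lost contacts between the methyl acrylate and the aromatic substrate might add to it as well.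

Now let us look at the geometries. For the alkene bond we read C6-C1 at 1.33 Å at the reactant end of the path. The saddle point shows a C9-C6 length of 2.27 Å in the transition structure and C6-C1 at 1.36 Å in the transition structure. The guess of 2.30 Å for C9-C6 ended up 0.03 Å too long. Next come C9-C6 at 1.55 Å at the path's end and C6-C1 at 1.48 Å at the end of the path.

What is the barrier, and where does the step finish? Numbers mean gas-phase free energy (298 K and 1 atm, low modes treated after Grimme), measured from the complex of both partners. Behind both energies and geometries stands a neural network potential named OrbMol v2. The calculation yields a barrier of 4.4 kcal/mol. The blind forecast of 9.0 kcal/mol for the barrier lay 4.6 kcal/mol too high. The step closes with a reaction energy that comes to -17.9 kcal/mol from start to end of the path. The start is one located arrangement of the partners, in one conformer, which need not be the lowest. The potential was built to copy ωB97M-V in def2-TZVPD.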